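We begin with what the forecaster could see: the structures, the bonds that change, the level and the medium. It could see no number of the calculation. So let us put the step on the board as it saw it: `CC(=O)[C:6](C)=[N+:1]=[N-:9].C[C:3]#[C:7]c1ccccn1>>CC(=O)[C@:6]1(C)[N:1]=[N:9][C:3](C)=[C:7]1c1ccccn1`.

As drawn, from left to right, this step is a 1,3-dipolar cycloaddition of a diazo compound to an alkyne.

Partner A is `CC(=O)[C:6](C)=[N+:1]=[N-:9]`, which bears N1, C6 and N9, and partner B is `C[C:3]#[C:7]c1ccccn1`, which bears C3 and C7.

Reading the labels, we find C6 carrying an acetyl group and a methyl group, with N9 as the terminal nitrogen of the diazo unit. In partner B, C3 carries a methyl group and C7 carries the pyridyl ring. Two bonds form, C6-C7 and N9-C3. They close a five-membered ring, C6-N1 drops to a single bond, and C7-C3 drops to a double bond.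

What should a chemist make of this from the structures alone? The forecaster reasoned that the acetyl group on C6 would withdraw electron density from the dipole and lower its nucleophilicity. It expected a slower cycloaddition than that of a plain diazoalkane. It reasoned that the pyridyl group on C7 would leave the alkyne short of strong electron richness. The forecaster concluded that neither side would be strongly activated toward the other, and that counting from a weakly bound complex would add to the barrier.

On the geometry, the forecaster reasoned that the diazo carbon would remain the more nucleophilic end of the dipole. It expected C7 to be the alkyne carbon better able to stabilise developing charge, with the conjugating pyridyl ring on it. The forecaster inferred that C6-C7 should be the more advanced bond and that N9-C3 should lag. The forecaster judged that both bonds should still be long relative to the final bonds and that the alkyne should be only modestly bent, so the transition state should sit on the early side of the path.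

Now we turn to the calculation. For the energies on this board, the level is ωB97M-V/def2-TZVP//B3LYP-D3(BJ)/def2-SVP in the gas phase, the energies are given in electronic energy and a barrier is counted from the complex of the two partners, unless something else is named.

Distortion is the natural place to start. In the calculation, the 21.1 kcal/mol of electronic energy to distort partner A, the 12.8 kcal/mol of electronic energy to distort partner B and the electronic interaction energy of -21.7 kcal/mol between them add up to the barrier of 12.2 kcal/mol in electronic energy above the separated molecules at B3LYP-D3(BJ)/def2-SVP in the gas phase.

Next we look at the two ends of the path. The computed step comes out with a reaction energy of -44.5 kcal/mol at ωB97M-V/def2-TZVP//B3LYP-D3(BJ)/def2-SVP in the gas phase, in electronic energy, between the minima at the two ends of the path.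

And how high is the climb from the complex? The calculation gives a 24.5 kcal/mol barrier at ωB97M-V/def2-TZVP//B3LYP-D3(BJ)/def2-SVP in the gas phase, in electronic energy, above the complex of the two partners. The blind forecast of 23.5 kcal/mol for the barrier in electronic energy above the complex of the two partners at ωB97M-V/def2-TZVP//B3LYP-D3(BJ)/def2-SVP in the gas phase lies 1.0 kcal/mol under the calculated value and counts as a hit.

Let us look at the saddle point itself. The optimised structure has C6-C7 at 2.32 Å at the transition state. The forecast of 2.22 Å for C6-C7 is 0.10 Å shorter than the calculated value and counts as a hit.

The second new bond appears with N9-C3 at 2.13 Å. The forecast of 2.52 Å for N9-C3 is 0.39 Å longer than the calculated value.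

For scale, the path closes with C6-C7 at 1.50 Å at the product end of the path and N9-C3 at 1.43 Å.

We turn to the electrons, and by bond order is meant the Wiberg bond order in the IAO basis, by charge the IAO charge, at B3LYP-D3(BJ)/def2-SVP. The bond order of C6-C7 at the transition state, 0.26, is smaller than that of N9-C3, 0.34. Among the bonds already drawn, the structure shows C6-N1 with a bond order of 1.25 at the transition state, C7-C3 with a bond order of 2.39 and N1-N9 with a bond order of 2.24.

How far along are the two new bonds? C6-C7 stands at 26% of its change in bond order, and N9-C3 stands at 30% of its change in bond order. N9-C3 and C6-C7 are about equally far along at the transition state. The blind forecast that C6-C7 would be the more advanced bond does not hold. The path has a single stage, and the two forming bonds have made 28% of their change in bond order on average at the transition state. The blind forecast that the transition state would be early holds: the transition state is early.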